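Bonds to make and break, read off `O=[N+]([O-])c1ccc([N+:4]([CH-:9][CH:1]=[CH2:8])=[CH2:5])cc1>>O=[N+]([O-])c1ccc([N:4]2[CH:9]=[CH:1][CH2:8][CH2:5]2)cc1`: C5-C8 forms, joining the methylene end C5 to the terminal vinyl carbon C8, and no bond is lost outright. In the same step, N4-C5 drops to a single bond, C1-C8 drops to a single bond, and C9-C1 rises to a double bond. Now the starting molecule, for my own later reference. Its reacting part is an open chain running C5, N4, C9, C1, C8, with a formal positive charge on N4 and a formal negative charge on C9. N4 carries a benzene ring with a nitro group para to it. C5 has two hydrogens. C9 has one hydrogen and the vinyl group made of C1 and C8. Nothing else sits on the chain. What is new in the product is a five-membered ring containing one nitrogen. C5 and C8 are now its two adjacent methylene groups, C9 and C1 each bear one hydrogen on the ring double bond, and N4 and C9 are neutral.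

For this reaction's class there is a card (the numbers of one class's reactions, counted together), made from 35 reactions that we computed ourselves; as drawn, each is a 1,5-electrocyclisation of a C-vinyl azomethine ylide; without exception they start from an azomethine ylide with a CH2 end, a vinyl group as the only group on its other carbon and a carbon group other than methyl on nitrogen. At ωB97M-V/def2-TZVP//B3LYP-D3(BJ)/def2-SVP in the gas phase, all energies are electronic; a barrier counts from the minimum at the reactant end of the path. On the card the middle eight tenths of the barriers run from 7.6 kcal/mol to 9.4 kcal/mol, around a median of 8.1 kcal/mol. On its own members, one left out at a time, the card's estimate errs by 0.8 kcal/mol on the mean and stays within two kcal/mol for 89% of them. For this reaction the estimate, the median of the other members, is 8.1 kcal/mol. This reaction's calculated barrier is 7.6 kcal/mol. This reaction's barrier falls at the lower edge of the span of eight of ten of the card's barriers, within 0.1 kcal/mol of that end. By 0.5 kcal/mol the estimate is too high: a miss smaller than the card's mean error, 0.8 kcal/mol. At the saddle point, the card has C5-C8 between 2.46 Å and 2.52 Å in eight of ten reactions and estimates 2.49 Å; calculated: 2.52 Å.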